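`C[C:2]1(C)[C:8](=O)[C@H:9](C)[CH2:6]1`

Take C2-C8, C9-C6, C2-C6 and C9-C8: which of these have to be broken and which made in `C[C:2]1(C)[C:8](=O)[C@H:9](C)[CH2:6]1>>C[C:2](C)=[CH2:6].C[CH:9]=[C:8]=O`? In this step, as in every member of its class, two carbon-carbon bonds break and two carbon-carbon single bonds become double bonds; the members are steps that start from one molecule, all from two public data sets and recomputed here. For the class it counts which bonds change and which of them share an atom, nothing else in the molecule; no member has more than 10 non-hydrogen atoms.

What are you looking at? The reactant is a cyclobutanone, a ring of four carbon atoms with C8 as its carbonyl carbon. C8 is bonded to C2 and to C9, and C6, a methylene carbon, is bonded to C9 and to C2. C2 carries two methyl groups. C9 carries one methyl group and one hydrogen, and it is a stereocentre as drawn. Which bonds go? C2-C8 breaks and C9-C6 breaks, and these two ring bonds share no atom. What is new on the other side? C2-C6 rises to a double bond: that is isobutene, where C2 bears its two methyl groups and C6 two hydrogens. C9-C8 rises to a double bond: that is methylketene, where C8 bears the double bond to oxygen and C9 bears a methyl group and a hydrogen, and the stereocentre is gone. Neither product holds a ring.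

The geometries come from B3LYP-D3(BJ)/def2-SVP; the barriers, electronic energies in the gas phase, count from the minimum at the reactant end of the path. At B3LYP-D3(BJ)/def2-SVP this step's barrier is 50.2 kcal/mol, at ωB97M-V/def2-TZVP 55.4 kcal/mol: a move by +5.2 kcal/mol. For that change the class's median is +4.6 kcal/mol over 67 steps computed alike; eight of ten lie between +2.3 kcal/mol and +6.7 kcal/mol; this step lies inside that span. The barrier at ωB97M-V/def2-TZVP of a next step computed alike is estimated by its barrier at B3LYP-D3(BJ)/def2-SVP with the class's median added, give or take 2.3 kcal/mol: of the steps counted, eight of ten or more bear that out. If nothing is added, this step's barrier at B3LYP-D3(BJ)/def2-SVP is 5.2 kcal/mol off the one at ωB97M-V/def2-TZVP; the class's median added gives a sum of 54.8 kcal/mol, 0.6 kcal/mol away: within the allowance. The 67 steps counted include this step.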